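Look at the two molecules as drawn before you think about any energy. The first is `C/[N+:2]([CH2-:6])=[CH:7]/C#N`. Its nitrogen N2 carries the formal positive charge and a methyl group; on one side of it stands the methylene end C6 with the formal negative charge, on the other side C7, which bears a hydrogen and a cyano group. The second is `C[C:1](C#N)=[CH2:3]`. Here C1 bears a methyl group and a cyano group, and C3 is a plain methylene end.

What has to happen? The product `C[N:2]1[CH2:6][CH2:3][C@:1](C)(C#N)[C@@H:7]1C#N` tells you. C7-C1 forms and C6-C3 forms, and C1-C3 and N2-C7 each drop to a single bond. Follow the atoms round in the product and you find a five-membered ring that holds one nitrogen. The saddle point of the calculation has the exo shape.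

Now the questions. How high is the barrier? And from where do you count it, given that two partners meet?

You need a convention at this point: the level is ωB97M-V/def2-TZVP//B3LYP-D3(BJ)/def2-SVP in the gas phase and the energies are given in electronic energy, unless something else is named; a barrier is counted from the separated molecules.

On that footing the computed climb to the saddle point is a 5.0 kcal/mol barrier in electronic energy above the separated molecules at ωB97M-V/def2-TZVP//B3LYP-D3(BJ)/def2-SVP in the gas phase.

Is that the only way to quote this saddle point? Two molecules that meet offer you another place from which to begin the count. Taking that other start, you get a 12.9 kcal/mol barrier in electronic energy above the complex of the two partners at ωB97M-V/def2-TZVP//B3LYP-D3(BJ)/def2-SVP in the gas phase.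

How far apart do the two zeros lie at the level of the geometry itself? There, counted from the complex of the two partners the barrier in electronic energy at B3LYP-D3(BJ)/def2-SVP in the gas phase is 9.5 kcal/mol higher than counted from the separated molecules. Keep basis-set superposition in mind: with a double-zeta basis, partners that sit close use each other's basis functions, so the complex and the saddle point both come out a few kcal/mol too low relative to the separated molecules.

Next, hold the geometries and change the level. What does each one give? The answer comes side by side: keeping the structures of the saddle point and of the minima on both sides as B3LYP-D3(BJ)/def2-SVP gave them, the barrier in electronic energy above the separated molecules in the gas phase is 0.1 kcal/mol at B3LYP-D3(BJ)/def2-SVP, 3.6 kcal/mol at B3LYP-D3(BJ)/def2-TZVP, -0.7 kcal/mol at PBE0-D3(BJ)/def2-SVP, 2.6 kcal/mol at ωB97X-D/def2-SVP and 5.0 kcal/mol at ωB97M-V/def2-TZVP.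

Now take the shifts one at a time against the geometry's own level. For the triple-zeta basis with the same functional, set against B3LYP-D3(BJ)/def2-SVP, B3LYP-D3(BJ)/def2-TZVP//B3LYP-D3(BJ)/def2-SVP raises the barrier, counted from the separated molecules, by 3.5 kcal/mol, both in electronic energy in the gas phase. Changing the functional in one way, set against B3LYP-D3(BJ)/def2-SVP, PBE0-D3(BJ)/def2-SVP//B3LYP-D3(BJ)/def2-SVP moves the barrier, counted from the separated molecules, by 0.8 kcal/mol, which counts as about the same, both in electronic energy in the gas phase. Changing it in another way, set against B3LYP-D3(BJ)/def2-SVP, ωB97X-D/def2-SVP//B3LYP-D3(BJ)/def2-SVP raises the barrier, counted from the separated molecules, by 2.5 kcal/mol, both in electronic energy in the gas phase.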